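What the forecaster could see in this case was the drawing of the step, `Fc1c2c(c(N)c(F)c1N1CC[C@H](C1)[C@H](C)[N:6](CC)CCC[CH2:5][Br:9])c(=O)c(C(=O)O)cn2C1CC1>>C1(n2cc(c(=O)c3c(N)c(F)c(c(F)c32)N2CC[C@@H]([C@H](C)[N+:6]3(CC)CCC[CH2:5]3)C2)C(=O)O)CC1.[Br-:9]`, and beside it the list of bonds that change. What it could not see was any number from the calculation, neither an energy nor a distance. Two bonds are marked for change: N6-C5 forms and C5-Br9 breaks. The change drawn is a displacement of bromide by an amine of the same chain, which closes a ring. The reactant is neutral, and the product side consists of a cation bearing a five-membered ring and a bromide anion.

The forecaster reasoned that turning a neutral molecule into a separated charge pair should be costly. It expected only the attraction between the nascent ammonium centre and the departing bromide to offset that cost. Several features were thought to lower the barrier relative to a bimolecular case. The forecaster judged that the five-membered closure should be geometrically accessible. It thought the tether should bend the arrangement of nitrogen, carbon and bromine somewhat away from linear. The entropy penalty should be small in the forecaster's view, since no translational freedom would be lost. Bromide was expected to be a good leaving group, and the primary carbon C5 was expected to be open to attack. Against all this, the forecaster argued that the ethyl and branched alkyl groups on N6 should make the quaternary centre costly to form. It concluded with one figure for the free energy barrier. The forecaster reasoned that charge separation should demand substantial bond reorganisation at the transition state. It therefore expected C5-Br9 to be well stretched, and it expected N6-C5 to be fairly advanced but clearly longer than the final bond.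

The structures and energies are those of the neural network potential OrbMol v2. Here, barriers count from the minimum on the reactant side, in gas-phase free energy (Grimme's treatment of low modes, at 298 K and 1 atm), except where stated. For this ring closure the calculation gives a barrier of 26.8 kcal/mol. The blind forecast of 25.0 kcal/mol for the barrier lies 1.8 kcal/mol under the calculated value. The step as a whole carries a 10.2 kcal/mol reaction energy from the first minimum to the last, with the products still together as an ion pair. The barrier belongs to a single starting conformer.

Geometry comes next. GFN2-xTB provided the Wiberg bond orders. The product has N6-C5 of length 1.53 Å at the end of the path. For the forming bond, the computed saddle point shows an N6-C5 bond order of 0.35 at the saddle and an N6-C5 distance of 2.02 Å in the transition state. The guess of 2.05 Å for N6-C5 is 0.03 Å longer than the calculated value. The reactant, for its part, shows C5-Br9 measuring 1.95 Å at the path's start. The breaking bond in the computed saddle point carries a C5-Br9 bond order of 0.52 at the saddle point and a C5-Br9 distance of 2.52 Å at the saddle point. The guess of 2.60 Å for C5-Br9 is 0.08 Å longer than the calculated value. The potential was fitted to ωB97M-V/def2-TZVPD. The uphill reaction energy belongs to the gas phase. A polar solvent stabilises the ammonium and bromide ions, and there such a ring closure runs downhill.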